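`CO[C-:2]([CH:7]=[CH2:8])[N+:9]#[C:4]C>>CO[C:2]1=[CH:7][CH2:8][C:4](C)=[N:9]1`

`COC(OC)[C-:2]([CH:7]=[CH2:8])[N+:9]#[C:4]C>>COC(OC)[C:2]1=[CH:7][CH2:8][C:4](C)=[N:9]1`

The two reactions drawn here belong to one class: read from left to right, each is a 1,5-electrocyclisation of a C-vinyl nitrile ylide.

Both members share one reacting frame: a chain of five atoms in which the vinyl group C7-C8 hangs on C2, C2 is bonded to N9, and N9 is triple bonded to C4, which carries a methyl group. C2 bears the formal negative charge and N9 the formal positive charge. In the methoxy member and the dimethoxymethyl member alike, the methylene end C8 bonds to C4. C4-C8 is the one new bond, and it closes a five-membered ring of C2, C7, C8, C4 and N9. No bond is drawn as breaking. In the same step C7-C8 drops to a single bond, C2-C7 rises to a double bond, and the link between N9 and C4 is drawn double in the product. The one group that is changed sits on C2. In the methoxy member C2 carries an oxygen with a methyl group on it; in the dimethoxymethyl member it carries a carbon bearing two methoxy groups. C2 is neither end of the new bond; it is bonded directly to C7 and N9. Each product is a neutral ring in which C2 keeps its group, C8 is a ring methylene and C4 keeps its methyl group.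

Both members' barriers are counted from the reactant at its lowest located minimum; one set of geometries, from the gas phase, serves both media; at 1.0 kcal/mol or less a gap counts as too close to call; all barriers here are electronic energies from one level, B3LYP-D3(BJ)/def2-SVP.

In the gas phase one finds a barrier of 10.1 kcal/mol for the methoxy member and of 12.3 kcal/mol for the dimethoxymethyl member; between the two lies a gap of 2.2 kcal/mol, the methoxy member being the lower.

The methoxy member comes to a barrier of 9.9 kcal/mol in a conductor-like polarizable continuum model of acetonitrile, the dimethoxymethyl member to one of 11.6 kcal/mol; the gap is 1.7 kcal/mol, and the lower barrier is the methoxy member's.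

Going from the gas phase to the conductor-like model of acetonitrile, the barrier of the methoxy member moves by -0.2 kcal/mol, that of the dimethoxymethyl member by -0.7 kcal/mol; with its sign, as the dimethoxymethyl member's barrier less the methoxy member's, the gap reads +2.2 kcal/mol and then +1.7 kcal/mol: a move of 0.5 kcal/mol.

Over 112 counted pairs, made of 98 reactions of this class, by size, the median move is 0.3 kcal/mol for a barrier and 0.3 kcal/mol for a gap, and eight gaps of ten move by 0.5 kcal/mol or less; counted over the 57 pairs whose gap is called in the gas phase: the same order in the conductor-like model of acetonitrile in 48, the other order in none, too close to call in 9; the count takes in this pair too.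

If a further pair of this class is in question, take the gap in the gas phase as the estimate of the gap in the conductor-like model of acetonitrile, usually to within 0.5 kcal/mol; the barriers themselves move no further in this class: 0.3 kcal/mol in the median against 0.3 kcal/mol; what is counted is what the change of medium does to a pair's gap, not the error of the continuum model.

This pair's own move of the gap, 0.5 kcal/mol, lies within the 0.5 kcal/mol that covers eight cases of ten; the pair's order holds: the methoxy member has the lower barrier in the gas phase and in the conductor-like model of acetonitrile.

How often such an estimate holds was counted on some computed cases of the class; for further cases it may hold less often.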